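`CC(=O)[N-:9]/[N+:2](C)=[N:1]/C.C[C:8](C)=[CH2:4]>>CC(=O)[N:9]1[N:2](C)[N:1](C)[C:8](C)(C)[CH2:4]1`

`C/[N:1]=[N+:2](\C)[N-:9]C(=O)C(F)(F)F.C[C:8](C)=[CH2:4]>>C[N:1]1[N:2](C)[N:9](C(=O)C(F)(F)F)[CH2:4][C:8]1(C)C`

The two reactions shown share their class: either one, taken from left to right as drawn, is a 1,3-dipolar cycloaddition of an azimine to an alkene.

Both the acetyl member and the trifluoroacetyl member start from the same alkene, with a methylene end at C4 and two methyl groups on C8. The azimine on the left-hand side of each reaction is a chain of three nitrogens: N1 carries a methyl group and is double-bonded to N2, N2 carries a methyl group and the formal plus charge, and N9 at the other end carries the formal minus charge. The right-hand side of each reaction is one neutral molecule built on a five-membered ring. That ring holds three nitrogens in a row and two carbons. Two new bonds close it: N1-C8 forms and N9-C4 forms. N1-N2 drops to a single bond, C8-C4 drops to a single bond, and the two formal charges are gone.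

The one group that is changed is the acyl group on N9: an acetyl group in the acetyl member, a trifluoroacetyl group in the trifluoroacetyl member. Its carbonyl carbon is bonded directly to N9 on both sides, and N9 is an atom that forms a new bond. On the left-hand side N9 is the charged end of the chain; on the right-hand side it is the ring nitrogen between N2 and C4. The change itself lies further off: the carbon next to the carbonyl carbon bears three hydrogens in the acetyl group and three fluorines in the trifluoroacetyl group.

Right-hand side less left-hand side, taken between the separate, relaxed molecules of the two sides: that is either member's reaction energy; the four numbers rest on the structures optimised at B3LYP-D3(BJ)/def2-SVP; gas phase and electronic energy are common to the four reaction energies; reaction energies are ranked with their signs, the more negative being the lower, and not ranked at 1.0 kcal/mol or less apart.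

The reaction energies at M06-2X/def2-TZVP are -40.4 kcal/mol (the acetyl member) and -42.8 kcal/mol (the trifluoroacetyl member): a difference of 2.4 kcal/mol, and the trifluoroacetyl member lies lower.

The acetyl member's reaction energy at ωB97M-V/def2-TZVP amounts to -42.1 kcal/mol, the trifluoroacetyl member's to -45.0 kcal/mol; the trifluoroacetyl member's reaction energy is the lower of the two, by 2.9 kcal/mol.

The trifluoroacetyl member's reaction energy less the acetyl member's equals the energy of an exchange on paper, in which the trifluoroacetyl member's reaction runs forwards and the acetyl member's backwards.

On going from M06-2X/def2-TZVP to ωB97M-V/def2-TZVP the reaction energy of the acetyl member shifts by -1.7 kcal/mol, the one of the trifluoroacetyl member by -2.2 kcal/mol; the difference was -2.4 kcal/mol and becomes -2.9 kcal/mol: a change of 0.5 kcal/mol.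

From 222 reactions of this class 300 pairs were formed and counted: signs aside, the median is 2.0 kcal/mol for a reaction energy's shift and 0.4 kcal/mol for a difference's change, and 0.7 kcal/mol bounds the change in eight pairs out of ten; a lower member can be named at M06-2X/def2-TZVP in 226 pairs: at ωB97M-V/def2-TZVP the same member is lower in 219, the other in none, and the call is too close in 7; the pairs counted for the class include this pair.

For a pair of the class that was not counted, estimate the difference at ωB97M-V/def2-TZVP by the one at M06-2X/def2-TZVP; eight times out of ten the two lie within 0.7 kcal/mol; in 219 of the 226 ranked pairs the lower member stays the same; one reaction energy alone shifts by 2.0 kcal/mol in the median, at least double the 0.4 kcal/mol of a difference; agreement between the two settings is counted; the accuracy of either level is a separate matter.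

Held against that rule, this pair's difference changes by 0.5 kcal/mol, within the rule's 0.7 kcal/mol; the ranking is the same both times: the trifluoroacetyl member lies lower at M06-2X/def2-TZVP and at ωB97M-V/def2-TZVP.

How often such an estimate holds was counted on some computed cases of the class; for further cases it may hold less often.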